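Which groups sit on and next to the reacting atoms of `O=C(C(F)(F)F)[C@H:8]1[CH:5]=[CH:6][CH2:2][C:9](=O)[O:4]1>>O=[C:9]=[O:4].O=C(C(F)(F)F)/[CH:8]=[CH:5]/[CH:6]=[CH2:2]`? As drawn, from left to right, this step is a retro-hetero-Diels-Alder loss of carbon dioxide from a 3,6-dihydro-2-pyranone to a diene.

The reactant `O=[C:9]1[CH2:2][CH:6]=[CH:5][C@H:8](C(=O)C(F)(F)F)[O:4]1` is a single six-membered ring of five carbons and one oxygen, running C8, C5, C6, C2, C9, O4 and back to C8. C9 is the carbonyl carbon of the ring's ester group: it bears a carbonyl oxygen and is bonded to the ring oxygen O4 and to C2. C2 is a methylene group between C9 and C6. C5 and C6 each carry one hydrogen and share the ring's carbon-carbon double bond. C8 is the stereocentre, drawn with a defined configuration. It bears one hydrogen, the ring oxygen O4 and, outside the ring, a ketone carbonyl whose other substituent is a trifluoromethyl group.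

Which bonds are lost? Two ring single bonds: C2-C9 breaks, and C8-O4 breaks. These are the two links between the O4-C9 unit and the four-carbon stretch C8, C5, C6, C2, and losing both opens the ring. No atom gains a new neighbour.

What becomes of the bonds that remain? O4-C9 rises to a double bond. C2-C6 and C5-C8 each rise to a double bond, and C6-C5 drops to a single bond.

What stands at the end? One product is `O=[C:9]=[O:4]`, with C9 now bearing two doubly bonded oxygens. The other is the open chain `[CH2:2]=[CH:6]/[CH:5]=[CH:8]/C(=O)C(F)(F)F`, whose methylene end is C2 and whose C8 end bears one hydrogen and the ketone carbonyl with its trifluoromethyl group.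

Counted from the reactant at its lowest located minimum: electronic energies, gas phase, geometries from B3LYP-D3(BJ)/def2-SVP throughout.

39.7 kcal/mol at B3LYP/def2-SVP, 40.0 kcal/mol at B3LYP-D3(BJ)/def2-SVP: this step's barrier moves by +0.3 kcal/mol between the two.

Eight of ten of the 476 steps of its class computed alike show a move between -1.7 kcal/mol and -0.1 kcal/mol, with a median of -1.0 kcal/mol: this step lies over the upper end of that span.

Add the class's median to a barrier at B3LYP/def2-SVP: in eight of ten or more of these steps the sum lay within 0.9 kcal/mol of the barrier at B3LYP-D3(BJ)/def2-SVP; on a next step of the class allow for as much.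

For this step the sum is 38.7 kcal/mol and the barrier at B3LYP-D3(BJ)/def2-SVP 40.0 kcal/mol: 1.3 kcal/mol apart, outside the allowance. On the same geometries the more reliable ωB97M-V/def2-TZVP gives this step a barrier of 47.1 kcal/mol.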